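How high is the barrier of this step, and how many numbers can fairly be called its barrier?

Look at the groups around the reacting atoms in `Cc1cc(-c2c(F)c(F)c(F)c(F)c2F)c[c:1]([N:9]=[N+:4]=[N-:7])[n:5]1>>Cc1cc(-c2c(F)c(F)c(F)c(F)c2F)c[c:1]2[n:9][n:4][n:7][n:5]12`. An azide chain sits on C1, and C1 is bonded to the ring nitrogen N5. The other ring neighbour of N5 carries a methyl group. The ring carbon para to N5 carries a pentafluorophenyl group. The one bond that must form is N5-N7, from the ring nitrogen to the end of the azide chain. In the product a five-membered ring is fused to the six-membered ring. The step drawn here, read from left to right, is an azide-tetrazole ring closure.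

Before any calculation, a forecaster looked at these structures. The forecaster pictured N7 being brought toward N5 against the preferred linearity of the azide. The forecaster expected the pentafluorophenyl group to make N5 a poorer nucleophile and to raise the barrier slightly. That group should also take some of the driving force away. The methyl group should partly compensate electronically, but it should add a small penalty to the closed form. The forecaster concluded that the closure should remain modestly downhill.

One convention comes ahead of the energies: the level is ωB97M-V/def2-TZVP//B3LYP-D3(BJ)/def2-SVP in the gas phase, the energies are given in electronic energy and a barrier is counted from the reactant at its lowest located minimum, unless something else is named. The calculation finds a 19.8 kcal/mol barrier at ωB97M-V/def2-TZVP//B3LYP-D3(BJ)/def2-SVP in the gas phase, in electronic energy, above the reactant at its lowest located minimum. The blind forecast of 22.0 kcal/mol for the barrier in electronic energy above the reactant at its lowest located minimum at ωB97M-V/def2-TZVP//B3LYP-D3(BJ)/def2-SVP in the gas phase proved 2.2 kcal/mol too high.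

The same saddle point can be quoted in other kinds of energy, so take them one at a time. With the zero-point vibrations counted, the climb comes out as a 19.4 kcal/mol barrier at ωB97M-V/def2-TZVP//B3LYP-D3(BJ)/def2-SVP in the gas phase, in electronic energy with zero-point energy, above the reactant at its lowest located minimum. Next comes an 18.8 kcal/mol barrier at ωB97M-V/def2-TZVP//B3LYP-D3(BJ)/def2-SVP in the gas phase, in enthalpy, above the reactant at its lowest located minimum. Free energy then gives a 20.4 kcal/mol barrier at ωB97M-V/def2-TZVP//B3LYP-D3(BJ)/def2-SVP in the gas phase, in free energy (harmonic, 1 atm), above the reactant at its lowest located minimum.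

The treatment of low modes after Grimme gives each vibration an entropy between that of a harmonic oscillator and that of a free rotor, the closer to the rotor the softer the vibration, while zero-point energy and enthalpy stay harmonic. That treatment yields a 20.1 kcal/mol barrier at ωB97M-V/def2-TZVP//B3LYP-D3(BJ)/def2-SVP in the gas phase, in free energy (low modes after Grimme, 1 atm), above the reactant at its lowest located minimum. Moving the standard state gives a 20.4 kcal/mol barrier at ωB97M-V/def2-TZVP//B3LYP-D3(BJ)/def2-SVP in the gas phase, in free energy (harmonic, 1 M), above the reactant at its lowest located minimum, and with the low modes after Grimme it gives a 20.1 kcal/mol barrier at ωB97M-V/def2-TZVP//B3LYP-D3(BJ)/def2-SVP in the gas phase, in free energy (low modes after Grimme, 1 M), above the reactant at its lowest located minimum.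

Now hold the structures still and change the method instead. Keeping the structures of the saddle point and of the minima on both sides as B3LYP-D3(BJ)/def2-SVP gave them, the barrier in electronic energy above the reactant at its lowest located minimum in the gas phase is 20.0 kcal/mol at B3LYP-D3(BJ)/def2-SVP, 18.1 kcal/mol at B3LYP/6-31G(d), 20.1 kcal/mol at B3LYP-D3(BJ)/def2-TZVP, 21.4 kcal/mol at ωB97X-D/def2-TZVP and 19.8 kcal/mol at ωB97M-V/def2-TZVP. Taking these one at a time, with B3LYP-D3(BJ)/def2-SVP as the reference, B3LYP/6-31G(d)//B3LYP-D3(BJ)/def2-SVP gives a barrier, counted from the reactant at its lowest located minimum, that is 1.9 kcal/mol lower, in electronic energy in the gas phase. Next, with B3LYP-D3(BJ)/def2-SVP as the reference, B3LYP-D3(BJ)/def2-TZVP//B3LYP-D3(BJ)/def2-SVP moves the barrier, counted from the reactant at its lowest located minimum, by no more than 0.1 kcal/mol, in electronic energy in the gas phase: the two values count as about the same. Finally, with B3LYP-D3(BJ)/def2-SVP as the reference, ωB97X-D/def2-TZVP//B3LYP-D3(BJ)/def2-SVP gives a barrier, counted from the reactant at its lowest located minimum, that is 1.4 kcal/mol higher, in electronic energy in the gas phase.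

That leaves the question of where the step leads. The first figure is a -0.3 kcal/mol reaction energy at B3LYP-D3(BJ)/def2-SVP in the gas phase, in electronic energy, between the minima at the two ends of the path. The second is a -5.4 kcal/mol reaction energy at ωB97M-V/def2-TZVP//B3LYP-D3(BJ)/def2-SVP in the gas phase, in electronic energy, between the minima at the two ends of the path. The third is a -5.3 kcal/mol reaction energy at ωB97M-V/def2-TZVP//B3LYP-D3(BJ)/def2-SVP in the gas phase, in electronic energy, between the reactant and the product, each at its lowest located minimum. The blind forecast of -3.0 kcal/mol for the reaction energy in electronic energy between the reactant and the product, each at its lowest located minimum at ωB97M-V/def2-TZVP//B3LYP-D3(BJ)/def2-SVP in the gas phase proved 2.3 kcal/mol too high.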